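Which bonds change in the step `C[C@@H:1]([CH:9]=[CH2:2])[CH2:7][C:3](F)=[CH2:6]>>C/[CH:1]=[CH:9]/[CH2:2][CH2:6][C:3](F)=[CH2:7]`, in what sequence, and how high is its barrier?

C1 carries a methyl group and is joined to C7 and to C9, and C9 is double-bonded to the methylene end C2. C7 is a methylene carbon between C1 and C3. C3 carries the fluorine and is double-bonded to the methylene end C6. The methyl group thus stands on a carbon of the bond that breaks, and the fluorine stands on the carbon next to both C6 and C7. As drawn, the new bond C2-C6 forms and C1-C7 breaks. C9-C1 rises to a double bond and C7-C3 rises to a double bond, while C2-C9 and C3-C6 each drop to a single bond. As drawn, from left to right, this step is a Cope rearrangement.

The forecaster reasoned that the reacting carbons would form one cyclic delocalized array. It reasoned that one set of electrons would couple the breaking and the forming bond, so the path should run in one stage and the two bonds should change together. The forecaster judged that nothing would push the path toward stepwise or strongly asynchronous behaviour. The forecaster expected an exothermic step that would trade a monosubstituted alkene for a trans-disubstituted one; that should put the transition state at the middle of the path. The methyl group on C1 should lower the barrier a little against the bare parent diene, and the fluorine on C3 should have a small effect. The forecaster concluded that the barrier should lie a bit below that of the parent.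

In what follows, unless the sentence names something else, read every energy as electronic energy at B3LYP-D3(BJ)/def2-SVP in the gas phase and every barrier as measured from the minimum at the reactant end of the path. Here by bond order is meant the Wiberg bond order in the IAO basis. Looking at C2-C6 and C1-C7, the point at 2% of the stretch of the path in which the bonds change has an electronic energy at B3LYP-D3(BJ)/def2-SVP in the gas phase of 11.9 kcal/mol above the minimum at the reactant end of the path, with 2.58 Å for C2-C6 (bond order 0.06), 1.60 Å for C1-C7 (0.92).

Where does the transition state lie? The blind forecast that the transition state would be central holds: at the transition state the two forming and breaking bonds stand, on average, at 49% of their change in bond order; under 40% counts as early and over 60% as late, so it is central; the per cent of the stretch measures something else, the place on the way. The six atoms C1, C9, C2, C6, C3 and C7 stand as a chair ring at the transition state.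

How high is the climb? The calculation gives a barrier of 38.1 kcal/mol at ωB97M-V/def2-TZVP//B3LYP-D3(BJ)/def2-SVP in the gas phase, in electronic energy, above the minimum at the reactant end of the path. The path itself has a barrier of 32.2 kcal/mol at B3LYP-D3(BJ)/def2-SVP in the gas phase, in electronic energy, above the minimum at the reactant end of the path. The blind forecast of 30.5 kcal/mol for the barrier in electronic energy above the minimum at the reactant end of the path at B3LYP-D3(BJ)/def2-SVP in the gas phase came out 1.7 kcal/mol too low, which counts as a hit.

Do C1-C7 and C2-C6 change together or one after the other? C2-C6 has made half of its change by 52% of the stretch of the path in which the bonds change, and C1-C7 has made half of its change by 49% of that stretch. C1-C7 and C2-C6 are about equally far along at the transition state. The blind forecast that the two bonds would change together along the path is left without a verdict here. For the course of the path as a whole, the forecast that the path would run in one stage holds: along the path the bonds change in one stage.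

Back to C2-C6 and C1-C7: the point at 77% of the stretch of the path in which the bonds change has an electronic energy at B3LYP-D3(BJ)/def2-SVP in the gas phase of 21.1 kcal/mol above the minimum at the reactant end of the path, with 1.77 Å for C2-C6 (bond order 0.83), 2.33 Å for C1-C7 (0.15). At 77% of that stretch the path is not yet at its end: the energy there lies 23.4 kcal/mol above the minimum at the product end of the path. The step has a reaction energy of -2.3 kcal/mol at B3LYP-D3(BJ)/def2-SVP in the gas phase, in electronic energy, between the minima at the two ends of the path.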